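`O=[N+]([O-])c1cccc([C@H:1]2[CH:6]=[CH:5][CH2:4][CH:11]=[CH:3]2)c1`

Three bonds carry this step: H1-H4 forms, H1-C1 breaks and C4-H4 breaks. The reactant `O=[N+]([O-])c1cccc([CH:1]2[CH:6]=[CH:5][CH2:4][CH:11]=[CH:3]2)c1` has a six-membered ring, running C1, C6, C5, C4, C11, C3 and back to C1. C1 bears H1 and the nitro-substituted benzene ring; C4 bears H4 and a second hydrogen. C1 and C4 stand opposite each other, with C6 and C5 on one side of the ring and C3 and C11 on the other. As drawn, C6-C5 and C11-C3 are the double bonds of the ring. H1 and H4 leave the ring and meet as `[H][H]`, and what remains is `O=[N+]([O-])c1cccc(-[c:1]2[cH:6][cH:5][cH:4][cH:11][cH:3]2)c1`, with two benzene rings joined through C1.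

The step drawn here, read from left to right, is a loss of dihydrogen from a cyclohexa-1,4-diene to an arene.

The saddle point and the minima on both sides were optimised at B3LYP-D3(BJ)/def2-SVP, and each other level named below is a single point on those same geometries. Two things are open. How high does the saddle point lie above the reactant? And how far does that figure depend on the level chosen?

Barriers are counted from the reactant at its lowest located minimum; unless something else is named they are given in electronic energy, in the gas phase, at B3LYP-D3(BJ)/def2-SVP.

Start with the differences. What does leaving the geometry's own level do at each of the others?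

One level stands on its own and opens the round. In electronic energy in the gas phase, the change from B3LYP-D3(BJ)/def2-SVP to M06-2X/6-31G(d)//B3LYP-D3(BJ)/def2-SVP raises the barrier, counted from the reactant at its lowest located minimum, by 5.0 kcal/mol.

Now comes a pair with one functional and two basis sets. In electronic energy in the gas phase, the change from B3LYP-D3(BJ)/def2-SVP to PBE0-D3(BJ)/def2-SVP//B3LYP-D3(BJ)/def2-SVP moves the barrier, counted from the reactant at its lowest located minimum, by 0.2 kcal/mol, which counts as about the same. In electronic energy in the gas phase, the change from B3LYP-D3(BJ)/def2-SVP to PBE0-D3(BJ)/def2-TZVP//B3LYP-D3(BJ)/def2-SVP moves the barrier, counted from the reactant at its lowest located minimum, by 0.6 kcal/mol, which counts as about the same.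

The remaining pair shares a basis set and differs in functional. In electronic energy in the gas phase, the change from B3LYP-D3(BJ)/def2-SVP to ωB97M-V/def2-TZVP//B3LYP-D3(BJ)/def2-SVP raises the barrier, counted from the reactant at its lowest located minimum, by 3.5 kcal/mol. In electronic energy in the gas phase, the change from B3LYP-D3(BJ)/def2-SVP to ωB97X-D/def2-TZVP//B3LYP-D3(BJ)/def2-SVP raises the barrier, counted from the reactant at its lowest located minimum, by 5.1 kcal/mol.

With the differences settled, what are the barriers themselves? On the geometries optimised at B3LYP-D3(BJ)/def2-SVP, the saddle point's and those of the minima on both sides, the barrier in electronic energy above the reactant at its lowest located minimum in the gas phase comes to 45.4 kcal/mol at B3LYP-D3(BJ)/def2-SVP, 50.5 kcal/mol at M06-2X/6-31G(d), 45.2 kcal/mol at PBE0-D3(BJ)/def2-SVP, 44.8 kcal/mol at PBE0-D3(BJ)/def2-TZVP, 48.9 kcal/mol at ωB97M-V/def2-TZVP and 50.6 kcal/mol at ωB97X-D/def2-TZVP.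

One question is left: where do the two sides of the step lie relative to each other, once `O=[N+]([O-])c1cccc(-c2ccccc2)c1` and `[H][H]` stand as separate molecules? The geometry's own level comes first, with a -4.9 kcal/mol reaction energy in electronic energy between the separate, relaxed molecules of the two sides at B3LYP-D3(BJ)/def2-SVP in the gas phase. Next comes a -2.1 kcal/mol reaction energy in electronic energy between the separate, relaxed molecules of the two sides at M06-2X/6-31G(d)//B3LYP-D3(BJ)/def2-SVP in the gas phase. Then stand a -0.3 kcal/mol reaction energy in electronic energy between the separate, relaxed molecules of the two sides at PBE0-D3(BJ)/def2-SVP//B3LYP-D3(BJ)/def2-SVP in the gas phase and a -2.0 kcal/mol reaction energy in electronic energy between the separate, relaxed molecules of the two sides at PBE0-D3(BJ)/def2-TZVP//B3LYP-D3(BJ)/def2-SVP in the gas phase. The remaining pair is a -1.4 kcal/mol reaction energy in electronic energy between the separate, relaxed molecules of the two sides at ωB97M-V/def2-TZVP//B3LYP-D3(BJ)/def2-SVP in the gas phase and a -1.4 kcal/mol reaction energy in electronic energy between the separate, relaxed molecules of the two sides at ωB97X-D/def2-TZVP//B3LYP-D3(BJ)/def2-SVP in the gas phase.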